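Start with what sits on the reacting atoms in `O=CC[C:1](=[O:3])[CH2:4][SiH3:2]`: Si2 carries three hydrogens and is bonded to C4, a methylene carbon, and C4 is bonded to C1, the ketone carbon, whose double bond goes to O3. The other substituent on C1 is a methylene carbon that carries an aldehyde group. The product side is `O=CC[C:1]([O:3][SiH3:2])=[CH2:4]`. As drawn, from left to right, this step is a 1,3-shift of a silyl group from carbon to oxygen. The reactant is an open-chain keto aldehyde with silicon bonded to carbon. The product is a silyl enol ether: O3 links C1 to Si2, and C4 is a terminal methylene end with two hydrogens. The new bond on the product side is Si2-O3, and Si2-C4 is gone. C4-C1 rises to a double bond. C1-O3 drops to a single bond. By reaction energy is meant the difference between the reactant and the product, each at its lowest located minimum; one set of geometries, optimised at B3LYP-D3(BJ)/def2-SVP, serves both levels; all energies are electronic energies in the gas phase. This step's reaction energy reads -5.8 kcal/mol at B3LYP-D3(BJ)/def2-SVP and -8.0 kcal/mol at ωB97M-V/def2-TZVP: the reaction energy shifts by -2.2 kcal/mol. Over 203 counted steps of this class, the shift has its median at -1.8 kcal/mol; -2.6 kcal/mol to -0.4 kcal/mol holds eight of ten; this step, one of those counted, lies inside that span. Given a further step of the class, the reaction energy at ωB97M-V/def2-TZVP is estimated as the one at B3LYP-D3(BJ)/def2-SVP less 1.8 kcal/mol, usually to within 1.4 kcal/mol (how far that span reaches from its median); that margin is on the change of level alone. For this step the rule yields -5.8 kcal/mol less 1.8 kcal/mol, that is -7.6 kcal/mol, where ωB97M-V/def2-TZVP gives -8.0 kcal/mol; the difference, 0.4 kcal/mol, is inside the margin.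

How often such an estimate holds was counted on some computed cases of the class; for further cases it may hold less often.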